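Which bonds change in the step `O[CH-:3][NH+:7]=[CH2:9].C[CH2:6]O>>C[CH:6](O)[CH:3](O)[NH:7][CH3:9]`, how high is its barrier, and what margin belongs on a further step with the same bond changes?

In `O[CH-:3][NH+:7]=[CH2:9]`, C3 carries a hydroxyl group, one hydrogen and the negative formal charge, and it is joined to N7, which carries one hydrogen and the positive formal charge and ends in a double bond to the methylene end C9. The partner `C[CH2:6]O` is ethanol, in which C6 carries a methyl group, a hydroxyl group, one unnamed hydrogen and H6. In this step a carbon-carbon bond forms, a carbon-hydrogen bond forms, a carbon-hydrogen bond breaks and a carbon-nitrogen double bond becomes a single bond; the steps of its class, steps that start from two molecules, taken from a public data set and computed anew, all share this pattern of bonds between the same elements. The sorting looks at the changing bonds and at which of them share an atom, at nothing beyond in the molecules; the members hold up to 10 non-hydrogen atoms.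

Two bonds form and one breaks. C3-C6 forms and links the two carbons that each bear a hydroxyl group. C6-H6 breaks. C9-H6 forms at the methylene end, which lies on the other side of N7 from C3. In the product `C[CH:6](O)[CH:3](O)[NH:7][CH3:9]`, C6 bears C3 where it bore H6, C3 bears C6 and has no formal charge, C9 is a methyl group on N7, and N7 is a neutral amine nitrogen with one hydrogen.

The two barriers told here count from the separated molecules; in this class two molecules meet at the saddle point; all at B3LYP-D3(BJ)/def2-SVP, geometries and harmonic frequencies too, as ideal gases at 298.15 K and 1 atm each. A Gibbs free energy of activation adds to the electronic barrier the changes in zero-point energy, thermal enthalpy and, times minus the temperature, entropy. This step's barrier: 18.4 kcal/mol in electronic energy, 30.2 kcal/mol in free energy; the correction is +11.8 kcal/mol. At the saddle point the two partners travel and tumble as one body; the free motion that is lost shows in the entropy term, +13.4 kcal/mol by itself. Among 64 steps of this class the correction runs from +8.0 kcal/mol to +11.4 kcal/mol in four cases of five, with +9.7 kcal/mol as its median; the step told here lies over that range. With only the electronic barrier of a further step in hand: add 9.7 kcal/mol, keep 1.7 kcal/mol as margin; at least four of five counted steps lay inside. Checked on this step itself: 28.1 kcal/mol from the rule, 30.2 kcal/mol from the calculation, a distance of 2.1 kcal/mol, outside the margin.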